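B: What does it cost to get from the left side to the right side of this drawing: `O=C(O)[C@@H]1CS[C@@H](c2c(O)ccc3ccccc23)[N:5]1CCC[CH2:6][Br:9]>>O=C(O)[C@@H]1CS[C@@H](c2c(O)ccc3ccccc23)[N+:5]12CCC[CH2:6]2.[Br-:9]`?

A: As drawn, the step is a ring closure in which an amine displaces bromide from its own chain.

B: Which bonds change?

A: N5-C6 forms and C6-Br9 breaks, and bromine leaves as the bromide anion.

B: What sits on the reacting atoms?

A: In the reactant, N5 has three carbon neighbours: two ring carbons and the first carbon of the chain. One ring neighbour holds the carboxylic acid group. The other holds sulfur and the hydroxynaphthyl group. C6 is the terminal methylene of the four-carbon chain, and it bears Br9.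

B: And the rings?

A: The reactant has a five-membered ring holding sulfur and nitrogen. The product adds a second five-membered ring, and the two rings share the nitrogen, which bears a positive charge there.

B: What lengths mark the two bonds on either side of the step?

A: The reactant has C6-Br9 of length 1.96 Å at the path's start, and the product has an N5-C6 length of 1.53 Å at the path's product end.

B: And between those two pictures, how close is N5 to C6, and how stretched is C6-Br9?

A: The saddle point shows an N5-C6 length of 2.03 Å and C6-Br9 at 2.53 Å at the transition state.

B: How much of each bond is there at that point?

A: Here, the bond orders are Wiberg's, computed with GFN2-xTB. The calculation returns an N5-C6 bond order of 0.32 at the saddle point and a C6-Br9 bond order of 0.54.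

B: So what does the ring closure cost?

A: OrbMol v2 (a neural network potential) gave both energies and geometries. For the energies, the measure is gas-phase electronic energy, from the starting minimum, except where stated. The calculation puts the step at a barrier that comes to 27.8 kcal/mol. The barrier rests on one initial conformer.

B: And the product side?

A: The ring closure comes with a 5.6 kcal/mol reaction energy between the two end minima, where the products lie together as an ion pair. The potential was trained to match ωB97M-V/def2-TZVPD. The uphill reaction energy belongs to the gas phase. A polar solvent stabilises the ammonium and bromide ions, and there such a ring closure runs downhill.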